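On seeing the two structures, the forecaster thought of a ring folding onto itself. We have `O=C1NCCO1` on the left of the board and `O[C@]12N[C@H]1CO2` on the right, and with labels the step reads `C1O[C:2](=[O:1])N[CH2:3]1>>C1O[C@@:2]2([OH:1])N[C@@H:3]12`. Reading off the drawing: C3 is the ring carbon next to the nitrogen and it carries H3, C2 is the carbonyl carbon, and O1 is the carbonyl oxygen. The C3-H3 bond breaks, the O1-H3 bond forms, and the C2-C3 bond forms. In the product C2 carries a hydroxyl group and belongs to a three-membered ring with the nitrogen and C3. The reacting atoms C3, H3, O1 and C2 make a ring of four atoms at the saddle point.

Let us retell the reasoning fairly. The forecaster reasoned that two small fused rings meeting along one bond should place the product high above the reactant. It reasoned that a hydrogen bridging two centres in a four-membered arrangement would have poor overlap, and that the shift should therefore be costly. The forecaster argued that the carbon-hydrogen bond to be broken would get no real help from the neighbouring nitrogen. The forecaster held that the carbonyl carbon would also have to give up its conjugation with nitrogen. From all of this it expected a very large barrier. The forecaster judged that the saddle point should lie near the high-energy product, so it expected a late transition state. It expected the new carbon-carbon contact to be already short though still unfinished, and it expected the carbon-hydrogen bond to be clearly stretched.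

Now we put the geometry on the board. In the reactant the calculation gives C3-H3 at 1.10 Å in the reactant as the data set optimised it. At the saddle point it gives C2-C3 at 1.72 Å and O1-H3 at 1.29 Å and C3-H3 at 1.78 Å at the transition state. For the product it gives C2-C3 at 1.48 Å in the product as the data set optimised it and O1-H3 at 0.98 Å.

Next we ask how far each bond has changed, and a word on definitions belongs here: the charges are IAO charges and the bond orders are of Wiberg's kind, in the IAO basis, at B3LYP-D3(BJ)/def2-SVP on the data set's geometries. The calculation finds that C3-H3 has made 77% of its change in bond order at the transition state. For the two forming bonds it finds that C2-C3 has made 46% of its change in bond order, and O1-H3 has made 40% of its change in bond order. Averaged, the three forming and breaking bonds have made 54% of their change in bond order on average, and the calculation gives a synchronicity of 0.79 at the transition state. On the breaking bond against the new carbon-carbon bond: C3-H3 is further along than C2-C3 at the transition state. What does the migrating hydrogen look like in charge? The calculation gives H3 with a charge of 0.12 e in the reactant as the data set optimised it, and beside it we write H3 with a charge of 0.34 e at the transition state.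

Only now do we need energies, and the convention is this: barriers are counted from the reactant as the data set optimised it; unless something else is named they are given in electronic energy with zero-point energy, in the gas phase, at B97-D3/def2-mSVP. The energies at B97-D3/def2-mSVP are those of the data set of Grambow, Pattanaik and Green; the set checked that the motion of the imaginary mode fits the bonds that change and reports no path followed down from the saddle point; bond orders, charges and any energy named at B3LYP-D3(BJ)/def2-SVP are ours, on the data set's geometries. For the forward step the calculation gives a barrier of 125.3 kcal/mol in electronic energy with zero-point energy at B97-D3/def2-mSVP in the gas phase (above the reactant as the data set optimised it). Between the two sides it gives a reaction energy of 74.6 kcal/mol in electronic energy with zero-point energy at B97-D3/def2-mSVP in the gas phase (between the two sides as the data set optimised them). For the way back it gives a reverse barrier of 50.7 kcal/mol in electronic energy with zero-point energy at B97-D3/def2-mSVP in the gas phase (above the product as the data set optimised it).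

We go through the guesses one at a time. On the height of the barrier: the blind forecast of 95.0 kcal/mol for the barrier in electronic energy with zero-point energy at B97-D3/def2-mSVP in the gas phase (above the reactant as the data set optimised it) came out 30.3 kcal/mol too low. On where the saddle point lies between the two sides: the blind forecast that the transition state would be late does not hold: the saddle point is central. On the new carbon-carbon distance: the blind forecast of 1.82 Å for C2-C3 at the transition state came out 0.10 Å too long, which counts as a hit. On the breaking bond to hydrogen: the forecast of 1.42 Å for C3-H3 came out 0.36 Å too short.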